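How high is the barrier when this ketene carries a phenyl group, and what happens to it when chlorine takes that place?

Let us start with the drawing. The phenyl member is `c1ccc([C:5]([CH:6]=[C:9]=[O:8])=[O:4])cc1`: a phenyl group sits on C5, C5 carries O4 as a carbonyl oxygen, and C6 links C5 to the ketene carbon C9, which carries O8. The chloro member, `Cl[C:5]([CH:6]=[C:9]=[O:8])=[O:4]`, has chlorine on C5 and is otherwise the same. The partner in both is `FC(F)[CH:1]=[O:3]`, with a difluoromethyl group on its carbonyl carbon C1, whose oxygen is O3.

Now the reaction as drawn: `c1ccc([C:5]([CH:6]=[C:9]=[O:8])=[O:4])cc1.FC(F)[CH:1]=[O:3]>>FC(F)[C@@H:1]1[O:4][C:5](c2ccccc2)=[CH:6][C:9](=[O:8])[O:3]1`. O4-C1 and C9-O3 are the two new bonds, and the product `[O:8]=[C:9]1[CH:6]=[C:5](c2ccccc2)[O:4][C@@H:1](C(F)F)[O:3]1` holds a six-membered ring. The varied group sits on C5, which forms no new bond of its own. C5 is directly bonded to O4, an atom that gains a bond, and to C6, which is next to C9, the other such atom.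

The forecaster reasoned that O3 would add to the electrophilic C9 and that this bond would control the barrier. It thought chlorine would withdraw electron density and sharpen the electrophilicity of C9. It argued that phenyl would spread electron density into the system and stabilize the reactant. It concluded that the chloro member should have the lower barrier. It also guessed how wide the gap between the two members would be.

The level is ωB97M-V/def2-TZVP//B3LYP-D3(BJ)/def2-SVP in the gas phase and the energies are given in electronic energy, unless something else is named; a barrier is counted from the separated molecules. The blind forecast that the chloro member would have the lower barrier does not hold: the barrier in electronic energy above the separated molecules at ωB97M-V/def2-TZVP//B3LYP-D3(BJ)/def2-SVP in the gas phase for the phenyl member, 2.0 kcal/mol, is lower than that for the chloro member, 6.7 kcal/mol. On the size of the gap, the blind forecast of 3.0 kcal/mol for the gap by which the chloro member would lie below the other, both barriers taken in electronic energy above the separated molecules at ωB97M-V/def2-TZVP//B3LYP-D3(BJ)/def2-SVP in the gas phase, came out 7.7 kcal/mol too large. Set side by side, the barrier in electronic energy above the separated molecules at ωB97M-V/def2-TZVP//B3LYP-D3(BJ)/def2-SVP in the gas phase of the chloro member lies 4.7 kcal/mol above that of the phenyl member.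

Now open each transition state and take the bonds one at a time. O4 is bonded to the carbon that bears the varied group. Start there, with O4-C1: O4-C1 at the transition state of the phenyl member, 2.12 Å, is longer than that bond at the transition state of the chloro member, 2.08 Å. Then comes C9-O3: C9-O3 at the transition state of the phenyl member, 2.19 Å, is longer than that bond at the transition state of the chloro member, 1.91 Å. Within the phenyl member, O4-C1 at the transition state of the phenyl member, 2.12 Å, is shorter than C9-O3, 2.19 Å; within the chloro member, O4-C1 at the transition state of the chloro member, 2.08 Å, is longer than C9-O3, 1.91 Å.

Next, how far have the two forming bonds come? Bond orders are Wiberg bond orders in the IAO basis, at B3LYP-D3(BJ)/def2-SVP. The mean share of their change in bond order that the two forming bonds have made at the transition state of the chloro member, 28%, is larger than that at the transition state of the phenyl member, 16%. At the transition state of the phenyl member, O4-C1 and C9-O3 are about equally far along.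

How evenly do the two bonds change? The synchronicity at the transition state of the chloro member, 0.81, is smaller than that at the transition state of the phenyl member, 0.92. As for the place of the saddle point on the path, the transition state is early in both members.

Where does the step end? The reaction energy in electronic energy between the separate, relaxed molecules of the two sides at ωB97M-V/def2-TZVP//B3LYP-D3(BJ)/def2-SVP in the gas phase for the phenyl member, -34.5 kcal/mol, is lower than that for the chloro member, -21.3 kcal/mol.

How does the barrier go with the C9-O3 distance at the transition state in this pair?

In this pair the lower barrier in electronic energy above the separated molecules at ωB97M-V/def2-TZVP//B3LYP-D3(BJ)/def2-SVP in the gas phase goes with the longer C9-O3 distance at the transition state.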